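`FC(F)(F)[C:1]#[N+:5][S-:3].C[N:4]=[CH2:9]`

Let us look at one position, the group on C1, and at the four groups tried there: trifluoromethyl, difluoromethyl, methyl and hydrogen. That gives you four reactants, `FC(F)(F)C#[N+][S-]`, `FC(F)C#[N+][S-]`, `CC#[N+][S-]` and `C#[N+][S-]`, and each of them meets the same partner, `C=NC`.

Here is the reaction as drawn for the trifluoromethyl member: `FC(F)(F)[C:1]#[N+:5][S-:3].C[N:4]=[CH2:9]>>C[N:4]1[C:1](C(F)(F)F)=[N:5][S:3][CH2:9]1`. What do all four share? Start with the chain in the reactant. C1 is triple-bonded to N5, and N5 carries S3. N5 bears a formal plus charge and S3 a formal minus charge. Now the partner: N4 carries a methyl group and is double-bonded to C9, a methylene end.

Which bonds change? Two bonds form in the same step, C1-N4 at one end of the chain and S3-C9 at the other. N4-C9 drops to a single bond. C1-N5, triple in the reactant, stands double in the product. The product as drawn, `CN1CSN=C1C(F)(F)F`, has lost both formal charges. Count the atoms of its ring and you get a five-membered ring: two nitrogen atoms, two carbon atoms and one sulfur atom. All four products have this same ring.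

Where does the difference between the members sit? Right on C1, the carbon that takes up the new bond to N4. S3 stands at the other end of the chain, with N5 between it and C1. N4 and C9 are the same in every member.

How do the members group as drawn? In two of them, the carbon attached to C1 bears fluorine: three fluorine atoms in the trifluoromethyl group, two fluorine atoms and a hydrogen in the difluoromethyl group. In the methyl member, that carbon bears hydrogens alone. The hydrogen member has no carbon there at all, and C1 carries a single hydrogen atom.

Two questions now stand open. How high is the barrier for each member? And which other quantity changes from member to member along with that barrier? We will ask that one quantity at a time.

Before we reach a number, one convention: unless something else is named, barriers are counted from the separated molecules and given in electronic energy, in the gas phase, at ωB97M-V/def2-TZVP//B3LYP-D3(BJ)/def2-SVP.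

Take the members in the order I named them. The calculation places a -0.9 kcal/mol barrier in electronic energy above the separated molecules at ωB97M-V/def2-TZVP//B3LYP-D3(BJ)/def2-SVP in the gas phase for the trifluoromethyl member. Mind the minus sign in that value. Next comes a 0.1 kcal/mol barrier in electronic energy above the separated molecules at ωB97M-V/def2-TZVP//B3LYP-D3(BJ)/def2-SVP in the gas phase for the difluoromethyl member. For the remaining pair, the highest barriers in electronic energy above the separated molecules at ωB97M-V/def2-TZVP//B3LYP-D3(BJ)/def2-SVP in the gas phase in the series are about the same: 4.0 kcal/mol for the hydrogen member and 3.4 kcal/mol for the methyl member. Across the series you have a range of 4.9 kcal/mol between the lowest and the highest value of the barrier in electronic energy above the separated molecules at ωB97M-V/def2-TZVP//B3LYP-D3(BJ)/def2-SVP in the gas phase in the series.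

What do the structures look like at the saddle point? Take the sulfur end: how long is S3-C9 at the transition state, member by member? In rising order of the length of S3-C9 at the transition state: the methyl member, 2.81 Å; the hydrogen member, 2.89 Å; the difluoromethyl member, 2.94 Å; the trifluoromethyl member, 3.12 Å. Does that distance go along with the barrier?

Among the four members, in every pair that differs in both, the lower barrier in electronic energy above the separated molecules at ωB97M-V/def2-TZVP//B3LYP-D3(BJ)/def2-SVP in the gas phase goes with the longer S3-C9 distance at the transition state.

Now the other new bond, C1-N4. The optimised structures have C1-N4 at 2.07 Å at the transition state of the trifluoromethyl member and C1-N4 at 2.05 Å at the transition state of the difluoromethyl member. The remaining pair shows C1-N4 at 2.10 Å at the transition state of the methyl member and C1-N4 at 2.07 Å at the transition state of the hydrogen member.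

Distances are one measure, and bond orders are another: bond orders are Wiberg bond orders in the IAO basis, at B3LYP-D3(BJ)/def2-SVP. With that measure in hand, how far have the two new bonds come by the saddle point? The transition state is early in all four members. Member by member, on average the two forming bonds stand at 17% of their change in bond order at the transition state of the trifluoromethyl member, and on average the two forming bonds stand at 21% of their change in bond order at the transition state of the difluoromethyl member. On average the two forming bonds stand at 23% of their change in bond order at the transition state of the methyl member, and on average the two forming bonds stand at 22% of their change in bond order at the transition state of the hydrogen member.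

How evenly do the two new bonds share that change? Here you look at the synchronicity. You find a synchronicity of 0.73 at the transition state of the trifluoromethyl member and a synchronicity of 0.79 at the transition state of the difluoromethyl member. The other two carry a synchronicity of 0.94 at the transition state of the methyl member and a synchronicity of 0.84 at the transition state of the hydrogen member. One member deserves a note of its own: at the transition state of the methyl member, C1-N4 and S3-C9 are about equally far along.

One quantity remains, and it belongs to the whole reaction, from the two separate reactants to the ring. Now the reaction energies. In rising order of the reaction energy in electronic energy between the separate, relaxed molecules of the two sides at ωB97M-V/def2-TZVP//B3LYP-D3(BJ)/def2-SVP in the gas phase: the trifluoromethyl member, -58.4 kcal/mol, and the difluoromethyl member, -58.0 kcal/mol, about the same; the hydrogen member, -51.5 kcal/mol; the methyl member, -48.3 kcal/mol. Does the reaction energy go along with the barrier here?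

Among the four members, in every pair that differs in both, the lower barrier in electronic energy above the separated molecules at ωB97M-V/def2-TZVP//B3LYP-D3(BJ)/def2-SVP in the gas phase goes with the lower reaction energy between the separate, relaxed molecules of the two sides.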